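Note to self, start from the drawing: in `CS[C:4]([O:3][CH2:8][C:6](c1ncco1)=[CH2:2])=[S:9]>>CS[C:4](=[O:3])[S:9][CH2:2][C:6](c1ncco1)=[CH2:8]`, C4 carries a methylsulfanyl group, and C6 carries an oxazole ring, attached through the ring carbon that lies between nitrogen and oxygen. The step drawn here, read from left to right, is a [3,3] rearrangement of an O-allylic thiono compound to the S-allylic thiolo compound, drawn as one step. The reactant is a thiocarbonyl compound: C4 is double-bonded to S9, and O3 links C4 to the methylene carbon C8, which is bonded to C6. C2 is the methylene end of the alkene on C6. The product is a carbonyl compound and an isomer of the reactant: C4 is double-bonded to O3, and S9 links C4 to the methylene carbon C2. C8 is now the methylene end of the alkene. On the product side S9-C2 forms, a new bond from sulfur to carbon, and O3-C8 breaks, a carbon-oxygen bond gone. C4-O3 rises to a double bond and S9-C4 drops to a single bond. In the three-carbon unit, C8-C6 rises to a double bond and C6-C2 drops to a single bond. S9 ends with two carbon neighbours, C4 and C2, and O3 ends with C4 alone. By reaction energy is meant the difference between the reactant and the product, each at its lowest located minimum; electronic energies in the gas phase are used throughout; the two levels differ in how the energy is computed, not in the structures: the geometries are those of B3LYP-D3(BJ)/def2-SVP. The reaction energy of this step is -14.9 kcal/mol at B3LYP-D3(BJ)/def2-SVP, -17.2 kcal/mol at B3LYP-D3(BJ)/def2-TZVP; that is a shift of -2.3 kcal/mol. Over 367 counted steps of this class, the same change of level shifts the reaction energy by -2.3 kcal/mol in the median, by -2.7 kcal/mol to -1.8 kcal/mol in eight of ten; this step is among those counted and lies inside that span. On a further step of the class, the class's rule gives that step's reaction energy at B3LYP-D3(BJ)/def2-TZVP as the one at B3LYP-D3(BJ)/def2-SVP less 2.3 kcal/mol; 0.5 kcal/mol is the margin, as far as that span reaches from the median; the margin is on the shift between the two levels alone, not on how accurate either level is. On this step -14.9 kcal/mol less 2.3 kcal/mol gives -17.2 kcal/mol, which is the value computed at B3LYP-D3(BJ)/def2-TZVP to the tenth; if the 2.3 kcal/mol is left out, the gap comes to 2.3 kcal/mol.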